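A forecaster working blind could see the structures, the bonds that change, the level and the medium, and no number of the calculation. The step as drawn is `CN(C)C(=O)[C:3]1([Se@:7](C)=[O:1])CC[CH2:6]1>>CN(C)C(=O)[C:3]1=[CH:6]CC1.C[Se:7][OH:1]`. As drawn, from left to right, this step is a selenoxide syn elimination. In the reactant, C3 is a carbon of a four-membered ring and carries the dimethylamide group and the selenium atom Se7, which bears a methyl group and the oxygen O1. C6 is the neighbouring ring carbon, and it carries H6. The drawing requires that H6-O1 forms and that H6-C6 and C3-Se7 break. C6-C3 rises to a double bond and Se7-O1 drops to a single bond. The four-membered ring keeps its size and now holds the double bond, and selenium leaves with its methyl group, O1 and H6.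

The forecaster reasoned that the amide group on C3 should ease the step. It argued that the amide carbonyl would conjugate with the product double bond and would stabilise carbanionic character at C3. That should lower the barrier relative to a plain alkyl selenoxide. The four-membered ring was expected to act as a handicap. The forecaster mistakenly thought that the ring would hold H6 away from an ideal eclipsed position with Se7, whereas a four-membered ring keeps neighbouring cis bonds close to eclipsed and flattens easily. It concluded that the barrier would stay above that of an open-chain selenoxide, and it inferred a definite figure from these opposing effects. The forecaster expected H6-C6 to be stretched beyond its normal length and still unbroken. It expected C3-Se7 to be clearly stretched as well. It pictured a central transition state, roughly midway along the path.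

In the calculation, the reacting atoms at the transition state form a ring of five atoms, and the arrangement is s-cis: the oxygen of the non-reacting carbonyl group on C3 stands on the same side of its bond to C3 as the forming double bond C6-C3. The next question is the height of this saddle point. What follows is electronic energy at ωB97M-V/def2-TZVP on geometries from B3LYP-D3(BJ)/def2-SVP in the gas phase, with each barrier counted from the minimum at the reactant end of the path, wherever nothing else is named. Computed for this path is a barrier that comes to 27.3 kcal/mol in electronic energy above the minimum at the reactant end of the path at ωB97M-V/def2-TZVP//B3LYP-D3(BJ)/def2-SVP in the gas phase. The blind forecast of 22.0 kcal/mol for the barrier in electronic energy above the minimum at the reactant end of the path at ωB97M-V/def2-TZVP//B3LYP-D3(BJ)/def2-SVP in the gas phase was 5.3 kcal/mol too low. The whole step then carries a reaction energy that comes to -0.6 kcal/mol in electronic energy between the minima at the two ends of the path at ωB97M-V/def2-TZVP//B3LYP-D3(BJ)/def2-SVP in the gas phase.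

The geometry comes next, beginning with the bond to the migrating hydrogen. The reactant has H6-C6 at 1.10 Å at the reactant end of the path, and the optimised saddle point has H6-C6 at 1.29 Å at the transition state. The forecast of 1.32 Å for H6-C6 was 0.03 Å too long, which counts as a hit. On the receiving side of that hydrogen, the saddle point has H6-O1 at 1.31 Å, set against H6-O1 at 0.98 Å at the product end of the path. The bond to selenium is the remaining one to look at, with C3-Se7 at 2.03 Å at the reactant end of the path and then C3-Se7 at 2.58 Å at the transition state. The forecast of 2.38 Å for C3-Se7 was 0.20 Å too short.

Electron distribution and bond orders describe the same structures in another way. Here the charges are IAO charges and the bond orders are of Wiberg's kind, in the IAO basis, at B3LYP-D3(BJ)/def2-SVP. The selenium atom pairs Se7 with a charge of 1.07 e at the reactant end of the path with Se7 with a charge of 0.69 e at the transition state. Its oxygen pairs O1 with a charge of -0.87 e at the reactant end of the path with O1 with a charge of -0.70 e at the transition state. The migrating atom pairs H6 with a charge of 0.14 e at the reactant end of the path with H6 with a charge of 0.23 e at the transition state.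

The saddle point itself has an H6-C6 bond order of 0.51, an H6-O1 bond order of 0.38 and a C3-Se7 bond order of 0.35. Beside these stand a C6-C3 bond order of 1.28 and an Se7-O1 bond order of 1.09. Set side by side, the bond order of C3-Se7 at the transition state, 0.35, is smaller than that of H6-C6, 0.51. Along the path the bonds change in one stage, and along the path H6-C6 and H6-O1 change together. At the transition state, H6-C6 and H6-O1 are about equally far along. In terms of progress, H6-C6 has made 47% of its change in bond order at the transition state, H6-O1 has made 44% of its change in bond order and C3-Se7 has made 55% of its change in bond order. On average the three forming and breaking bonds stand at 49% of their change in bond order. Concerning the position of the saddle point on the path, the blind forecast that the transition state would be central holds: the saddle point is central.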